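What can be read off before anything is computed? The diene `C[Si](C)(C)/[CH:7]=[CH:9]\[CH:5]=[CH2:2]` bears a trimethylsilyl group on C7, at one end of its four-carbon chain, and its other end, C2, is a methylene end. C9 and C5 lie between them and carry only hydrogen. The alkyne `C[C:3]#[C:8]C#N` has a methyl group on C3 and a cyano group on C8, so its two reacting carbons bear different groups. That much is certain, and it is enough to pose the question: which end of the diene meets which end of the alkyne?

Two pairings exist. In the meta path, `C[Si](C)(C)/[CH:7]=[CH:9]\[CH:5]=[CH2:2].C[C:3]#[C:8]C#N>>C[Si](C)(C)[C@@H:7]1[CH:9]=[CH:5][CH2:2][C:8](C#N)=[C:3]1C`, C2-C8 forms and C7-C3 forms, and the product is `CC1=C(C#N)CC=C[C@H]1[Si](C)(C)C`, with the silyl-bearing carbon joined to the methyl-bearing carbon. In the ortho path, `C[Si](C)(C)/[CH:7]=[CH:9]\[CH:5]=[CH2:2].C[C:3]#[C:8]C#N>>C[Si](C)(C)[C@H:7]1[CH:9]=[CH:5][CH2:2][C:3](C)=[C:8]1C#N`, C2-C3 forms and C7-C8 forms, and the product is `C[C:3]1=[C:8](C#N)[C@@H:7]([Si](C)(C)C)[CH:9]=[CH:5][CH2:2]1`, with the silyl-bearing carbon joined to the cyano-bearing carbon. On both paths C5-C9 rises to a double bond, while C2-C5 and C9-C7 drop to a single bond and C3-C8 drops from a triple to a double bond. At the transition state of each path the reacting atoms form a ring of six atoms.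

What would one expect from these structures? The forecaster reasoned that the silyl group on C7 would leave the largest coefficient of the diene's occupied orbital on C2. It reasoned that the cyano group would leave the largest coefficient of the alkyne's empty orbital on C3. The forecaster judged that joining C2 with C3 would be the best orbital match, and that the meta pairing would be a mismatch. The forecaster thought that the methyl group on C3 would stand close to the silyl group in the meta path, and that the slender cyano group on C8 would stand clear of it in the ortho path. The forecaster expected that the ortho path would have the lower barrier.

Now the energies. Unless something else is named, an energy here is an electronic energy at ωB97M-V/def2-TZVP on geometries from B3LYP-D3(BJ)/def2-SVP in the gas phase and a barrier is counted from the separated molecules. The blind forecast that the ortho path would have the lower barrier does not hold: the barrier in electronic energy above the separated molecules at ωB97M-V/def2-TZVP//B3LYP-D3(BJ)/def2-SVP in the gas phase on the meta path, 24.0 kcal/mol, and that on the ortho path, 23.8 kcal/mol, are about the same.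

A barrier is one number for a whole path. The saddle points deserve a closer look: how far apart do the atoms of each new bond still stand? Start with the meta pair: C7-C3 at the meta transition state, 2.20 Å, is shorter than C2-C8, 2.48 Å. Turning to the ortho pair, C7-C8 at the ortho transition state, 2.43 Å, is longer than C2-C3, 2.23 Å.

A careful reader now wants the gap between the two barriers stated on its own. How wide is it? The barrier in electronic energy above the separated molecules at ωB97M-V/def2-TZVP//B3LYP-D3(BJ)/def2-SVP in the gas phase of the ortho path and that of the meta path lie 0.2 kcal/mol apart, which counts as about the same. The ortho path and the meta path lie too close to name a winner.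

Where do the saddle points differ, if anywhere? How far have the forming bonds come by then? The bond orders are of Wiberg's kind, in the IAO basis, at B3LYP-D3(BJ)/def2-SVP. The mean share of their change in bond order that the two forming bonds have made at the meta transition state, 27%, and that at the ortho transition state, 27%, are about the same. A second measure of the pair is the synchronicity. The synchronicity at the meta transition state, 0.78, is smaller than that at the ortho transition state, 0.84. And where on the path do the saddle points sit? The transition state is early in both paths.

What of the other end of each path? The two products differ in which carbon stands next to the silyl-bearing one, and a sceptic wants their energies too. The reaction energy in electronic energy between the separate, relaxed molecules of the two sides at ωB97M-V/def2-TZVP//B3LYP-D3(BJ)/def2-SVP in the gas phase on the meta path, -66.8 kcal/mol, and that on the ortho path, -67.1 kcal/mol, are about the same.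

One more thing has to be known, and it concerns the same two saddle points. The barrier in electronic energy above the separated molecules at B3LYP-D3(BJ)/def2-SVP in the gas phase on the meta path, 18.3 kcal/mol, and that on the ortho path, 18.2 kcal/mol, are about the same.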